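Two chains stand side by side, `C[CH:4]([CH:3]=O)[CH2:1][CH2:6]O` and `C[CH:4]([CH:3]=O)[CH2:1][CH2:6]N`. What sits where? C4 carries a methyl group and the aldehyde carbon C3, and C4 is joined to the methylene carbon C1, which is joined to C6. The one change is the group on C6: hydroxy in one member, amino in the other. What has to be known next is what happens to C6. Each chain ends as `[CH2:1]=[CH:4]C` and a two-carbon aldehyde, `O=[CH:3][CH2:6]O` or `N[CH2:6][CH:3]=O`. C6-C3 forms, C4-C3 breaks, C1-C6 breaks and C4-C1 rises to a double bond. The reacting atoms form a ring of four atoms at the transition state. The group thus sits on an atom that gains one bond and loses another.

The forecaster pictured C6 as a migrating carbon with appreciable positive character. It expected a lone pair on the heteroatom to delocalize into that centre. The forecaster reasoned that nitrogen would donate its lone pair more strongly than oxygen. The forecaster judged the two reactant minima comparable. The forecaster concluded that the amino member would have the lower barrier. It also guessed a size for the gap.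

Unless something else is named, an energy here is an electronic energy at ωB97M-V/def2-TZVP on geometries from B3LYP-D3(BJ)/def2-SVP in the gas phase, and a barrier is counted from the minimum at the reactant end of the path. On the ordering of the members, the blind forecast that the amino member would have the lower barrier holds: the barrier in electronic energy above the minimum at the reactant end of the path at ωB97M-V/def2-TZVP//B3LYP-D3(BJ)/def2-SVP in the gas phase for the amino member, 90.0 kcal/mol, is lower than that for the hydroxy member, 91.8 kcal/mol. Concerning the size of the gap, the blind forecast of 3.0 kcal/mol for the gap by which the amino member would lie below the other, both barriers taken in electronic energy above the minimum at the reactant end of the path at ωB97M-V/def2-TZVP//B3LYP-D3(BJ)/def2-SVP in the gas phase, came out 1.2 kcal/mol too large, which counts as a hit. What is the gap itself, member against member? The barrier in electronic energy above the minimum at the reactant end of the path at ωB97M-V/def2-TZVP//B3LYP-D3(BJ)/def2-SVP in the gas phase of the hydroxy member lies 1.8 kcal/mol above that of the amino member.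

For the transition states a measure is needed: the bond orders are of Wiberg's kind, in the IAO basis, at B3LYP-D3(BJ)/def2-SVP. The group stands on C6, and the new bond there is C6-C3. How far has it come? The share of its change in bond order that C6-C3 has made at the transition state of the amino member, 45%, is smaller than that at the transition state of the hydroxy member, 51%. And C4-C3, the bond that C3 loses? The share of its change in bond order that C4-C3 has made at the transition state of the amino member, 42%, is larger than that at the transition state of the hydroxy member, 36%. What of the other bond on C6, the one to C1? The share of its change in bond order that C1-C6 has made at the transition state of the amino member, 80%, and the share of its change in bond order that C6-C1 has made at the transition state of the hydroxy member, 76%, are about the same.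

Which bond stands furthest along inside each member? At the transition state of the hydroxy member, C6-C1 is further along than C6-C3, and C6-C3 is further along than C4-C3 at the transition state of the hydroxy member. For the other member, at the transition state of the amino member, C6-C3 is less advanced than C1-C6, and at the transition state of the amino member, C1-C6 is further along than C4-C3.

How evenly do the bonds change? The synchronicity at the transition state of the amino member, 0.78, and that at the transition state of the hydroxy member, 0.80, are about the same, and the mean share of their change in bond order that the three forming and breaking bonds have made at the transition state of the amino member, 56%, and that at the transition state of the hydroxy member, 54%, are about the same. Where on the path do these saddle points lie? The transition state is central in both members. And where does the step end? The reaction energy in electronic energy between the minima at the two ends of the path at ωB97M-V/def2-TZVP//B3LYP-D3(BJ)/def2-SVP in the gas phase for the amino member, 20.0 kcal/mol, is lower than that for the hydroxy member, 23.9 kcal/mol.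

One doubt is left: how far does the gap hang on the way the energy is obtained? The hydroxy member has a barrier of 91.0 kcal/mol in electronic energy above the minimum at the reactant end of the path at B3LYP-D3(BJ)/def2-SVP in the gas phase for the hydroxy member. The amino member has a barrier of 88.3 kcal/mol in electronic energy above the minimum at the reactant end of the path at B3LYP-D3(BJ)/def2-SVP in the gas phase for the amino member.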